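Here is the step with its atom labels: `O=[C:7]1[CH2:3][CH:8]=[C:1](c2ccc(F)cc2)[CH2:4][O:6]1>>O=[C:7]=[O:6].Fc1ccc([C:1]([CH:8]=[CH2:3])=[CH2:4])cc1`. As drawn, from left to right, this step is a retro-hetero-Diels-Alder loss of carbon dioxide from a 3,6-dihydro-2-pyranone to a diene. Which bonds have to be made and broken? Two bonds break, C3-C7 and C4-O6. What do you get in their place? C3-C8 rises to a double bond, C1-C4 rises to a double bond and O6-C7 rises to a double bond, while C8-C1 drops to a single bond. Where do these atoms sit in the reactant? You have a ring of six atoms, running C7, C3, C8, C1, C4, O6 and closing at C7. C7 is the carbonyl carbon, bearing its exocyclic oxygen and joined to the ring oxygen O6. C3 and C4 are methylene carbons, C3 between C7 and C8, C4 between C1 and O6. C8 carries one hydrogen, and C1 carries a phenyl ring with fluorine para to C1. And what comes out? One product is carbon dioxide, C7 with its two oxygens. The other is the diene, a chain of four carbons in the order C3, C8, C1, C4.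

Barriers are told in electronic energy, at B3LYP-D3(BJ)/def2-SVP; barriers are heights above the reactant at its lowest located minimum; the geometries are those optimised in the gas phase, and a solvent model enters by single-point energies on them. This step's barrier stands at 41.0 kcal/mol in the gas phase and at 39.1 kcal/mol in a conductor-like polarizable continuum model of acetonitrile: the change of medium shifts the barrier by -1.9 kcal/mol. Looking at all 493 counted steps of this class, this change of medium moves the barrier by -2.4 kcal/mol in the median; -4.2 kcal/mol to -0.8 kcal/mol covers eight of ten steps; this step, itself counted, lies within that span. Turning to a further step of this class, its barrier in the gas phase less 2.4 kcal/mol stands for the one in the conductor-like model of acetonitrile, in most cases within 1.8 kcal/mol (so far does the span reach from its median); no error of a continuum model is in that margin, only the spread of the shift; at 1.8 kcal/mol the margin is over half of the median's 2.4 kcal/mol: the rule says which way the barrier shifts rather than how far. Worked through for this step, 41.0 kcal/mol less 2.4 kcal/mol equals 38.6 kcal/mol; computed in the conductor-like model of acetonitrile, the barrier is 39.1 kcal/mol, and that leaves 0.5 kcal/mol, inside the margin; with nothing taken off the gap would be 1.9 kcal/mol.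

How often such an estimate holds was counted on some computed cases of the class; for further cases it may hold less often.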